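Student: How high is the barrier for this step, and from where is it counted?

Tutor: Begin with what is drawn: `C[C:4](C)(/[CH:9]=[CH:6]/c1ccccc1Cl)[O:2][C:7]#[N:1]>>C[C:4](C)=[CH:9][C@@H:6](c1ccccc1Cl)[N:1]=[C:7]=[O:2]`. C4 carries two methyl groups and O2, and O2 bears the cyano group made of C7 and N1. C4 is also joined to the alkene carbon C9. C9 is double-bonded to C6, which holds the ortho-chlorophenyl group.

The step drawn here, read from left to right, is a [3,3]-sigmatropic rearrangement of an allylic cyanate or thiocyanate to an isocyanate or isothiocyanate.

Read the changes off the two sides. N1-C6 forms and O2-C4 breaks. C7-O2 rises to a double bond and N1-C7 drops to a double bond. C4-C9 rises to a double bond and C9-C6 drops to a single bond. At the transition state the reacting atoms form a ring of six atoms: N1, C7, O2, C4, C9 and C6.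

How easy should that be? The forecaster reasoned that O2-C4 would be weak on a carbon bearing two methyl groups. It expected cationic character to develop at C4 and to be well stabilized. The forecaster judged that the nitrogen lone pair would be a good internal nucleophile toward C6. The forecaster concluded that the step should be easy for its class. The forecaster reasoned that turning a cyanate into an isocyanate should release a great deal of energy. It expected the alkene to lose conjugation with the ring and to gain substitution.

Now we need a convention: Unless the sentence names something else, read every energy as electronic energy at ωB97M-V/def2-TZVP on geometries from B3LYP-D3(BJ)/def2-SVP in the gas phase and every barrier as measured from the reactant at its lowest located minimum. The calculation arrives at a barrier of 15.8 kcal/mol at ωB97M-V/def2-TZVP//B3LYP-D3(BJ)/def2-SVP in the gas phase, in electronic energy, above the reactant at its lowest located minimum.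

The blind forecast of 21.0 kcal/mol for the barrier in electronic energy above the reactant at its lowest located minimum at ωB97M-V/def2-TZVP//B3LYP-D3(BJ)/def2-SVP in the gas phase turned out 5.2 kcal/mol too high.

The minimum at the reactant end of the path is a starting point of its own, and from there the count comes to a barrier of 15.8 kcal/mol at ωB97M-V/def2-TZVP//B3LYP-D3(BJ)/def2-SVP in the gas phase, in electronic energy, above the minimum at the reactant end of the path.

Next comes the level of theory. Keeping the structures of the saddle point and of the minima on both sides as B3LYP-D3(BJ)/def2-SVP gave them, the barrier in electronic energy above the reactant at its lowest located minimum in the gas phase is 9.5 kcal/mol at B3LYP-D3(BJ)/def2-SVP, 18.1 kcal/mol at M06-2X/6-311+G(d,p), 18.2 kcal/mol at M06-2X/def2-TZVP, 15.1 kcal/mol at ωB97X-D/def2-TZVP and 15.8 kcal/mol at ωB97M-V/def2-TZVP.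

Take the shifts one at a time. With B3LYP-D3(BJ)/def2-SVP as the reference, M06-2X/6-311+G(d,p)//B3LYP-D3(BJ)/def2-SVP gives a barrier, counted from the reactant at its lowest located minimum, that is 8.6 kcal/mol higher, in electronic energy in the gas phase. Then with B3LYP-D3(BJ)/def2-SVP as the reference, M06-2X/def2-TZVP//B3LYP-D3(BJ)/def2-SVP gives a barrier, counted from the reactant at its lowest located minimum, that is 8.7 kcal/mol higher, in electronic energy in the gas phase. In the same comparison, with B3LYP-D3(BJ)/def2-SVP as the reference, ωB97X-D/def2-TZVP//B3LYP-D3(BJ)/def2-SVP gives a barrier, counted from the reactant at its lowest located minimum, that is 5.6 kcal/mol higher, in electronic energy in the gas phase.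

That leaves the place where the step leads. The path shows a -25.7 kcal/mol reaction energy at B3LYP-D3(BJ)/def2-SVP in the gas phase, in electronic energy, between the minima at the two ends of the path. The step ends with a -21.8 kcal/mol reaction energy at ωB97M-V/def2-TZVP//B3LYP-D3(BJ)/def2-SVP in the gas phase, in electronic energy, between the minima at the two ends of the path. The calculation also has a -21.8 kcal/mol reaction energy at ωB97M-V/def2-TZVP//B3LYP-D3(BJ)/def2-SVP in the gas phase, in electronic energy, between the reactant and the product, each at its lowest located minimum.

The blind forecast of -24.0 kcal/mol for the reaction energy in electronic energy between the reactant and the product, each at its lowest located minimum at ωB97M-V/def2-TZVP//B3LYP-D3(BJ)/def2-SVP in the gas phase turned out 2.2 kcal/mol too low.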